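The reaction as drawn is `C[N:2]=[N+:5]=[N-:4].CC(C)O[CH:6]=[C:3](C)C>>CC(C)O[C@@H:6]1[N:4]=[N:5][N:2](C)[C:3]1(C)C`. As drawn, from left to right, this step is a 1,3-dipolar cycloaddition of an azide to an alkene. On the azide, a methyl group sits on the end nitrogen N2, the middle nitrogen N5 carries a formal plus charge, and the other end nitrogen N4 carries a formal minus charge. On the alkene, C6 bears one hydrogen and the oxygen of an isopropoxy group, while C3 bears two methyl groups and no hydrogen. Two bonds form. N2-C3 joins the nitrogen with the methyl group to the carbon with two methyl groups, and N4-C6 joins the other end nitrogen to the carbon with the oxygen. The double bond C3-C6 drops to a single bond, and N2-N5 drops to a single bond. The product is a single ring of three nitrogens and two carbons, with no formal charge on any atom. C6 is drawn as a stereocentre, its four different neighbours being the hydrogen, the oxygen, N4 and C3. Every structure stays as optimised in the gas phase; a solvent model changes the energy alone; barriers are told in electronic energy, at B3LYP-D3(BJ)/def2-SVP; barriers are heights above the separated molecules. This step's barrier is 15.6 kcal/mol in the gas phase and 16.6 kcal/mol in a conductor-like polarizable continuum model of toluene, and the shift is +1.0 kcal/mol. With 759 steps of this class counted, the shift of the barrier has +0.9 kcal/mol as its median and +0.4 kcal/mol to +1.6 kcal/mol as the span of eight in ten; this step belongs to those counted and lies within that span. If a further step of this class is in question, the barrier in the conductor-like model of toluene is estimated as the one in the gas phase plus 0.9 kcal/mol, the margin being 0.7 kcal/mol (so far does the span reach from its median); that margin is on the change of medium alone; at 0.7 kcal/mol the margin is over half of the median's 0.9 kcal/mol: the rule says which way the barrier shifts rather than how far. Taking this step as the case, 15.6 kcal/mol plus 0.9 kcal/mol is 16.5 kcal/mol; the barrier computed in the conductor-like model of toluene is 16.6 kcal/mol; the gap, 0.1 kcal/mol, lies inside the margin; without the 0.9 kcal/mol of the rule the gap is 1.0 kcal/mol.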